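`CC(O)[C:3](=[CH2:9])[CH2:2][O:6]N.[H][H]`

Six atoms make up the ring at the saddle point of this step: C2, C3, C9, Ha, Hb and O6. The reaction as drawn is `CC(O)[C:3](=[CH2:9])[CH2:2][O:6]N.[H][H]>>CC(O)[C:3]([CH3:9])=[CH2:2].N[OH:6]`.

Reading the structures first. The starting molecule `[CH2:9]=[C:3]([CH2:2][O:6]N)C(C)O` has a terminal methylene, C9, double-bonded to C3. C3 also carries C2, a methylene tied to O6, and O6 carries the amino group. The third substituent on C3, the carbon with the hydroxyl and methyl groups, stays as drawn on both sides. The partner is the hydrogen molecule `[H][H]`. On the product side stand `[CH2:2]=[C:3]([CH3:9])C(C)O` and `N[OH:6]`: C9 is now a methyl carbon holding Ha, and O6 holds Hb and the amino group.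

Bond by bond, then: C9-Ha forms and O6-Hb forms, while Ha-Hb breaks and C2-O6 breaks. C3-C2 rises to a double bond and C9-C3 drops to a single bond.

The saddle point and the minima on both sides were optimised at B3LYP-D3(BJ)/def2-SVP. Every other level in these notes is a single point on those geometries. Note to self: for this step, keep each number tied to its level.

So what are the open questions? How high is the saddle point above the separated molecules? What separates the two sides of the reaction? And how far do these numbers differ from level to level?

The convention first: unless something else is named, an energy here is an electronic energy at B3LYP-D3(BJ)/def2-SVP in the gas phase, and a barrier is counted from the separated molecules. At the geometry's own level, the calculation finds a barrier in electronic energy above the separated molecules at B3LYP-D3(BJ)/def2-SVP in the gas phase that comes to 57.4 kcal/mol. For the whole step, it has a reaction energy of -14.0 kcal/mol in electronic energy between the separate, relaxed molecules of the two sides at B3LYP-D3(BJ)/def2-SVP in the gas phase.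

Single points now, with the same basis set to begin with. This one delivers a barrier in electronic energy above the separated molecules at B3LYP/def2-SVP//B3LYP-D3(BJ)/def2-SVP in the gas phase that comes to 61.7 kcal/mol. Its counterpart for the whole step is a reaction energy of -16.8 kcal/mol in electronic energy between the separate, relaxed molecules of the two sides at B3LYP/def2-SVP//B3LYP-D3(BJ)/def2-SVP in the gas phase. Set against B3LYP-D3(BJ)/def2-SVP, B3LYP/def2-SVP//B3LYP-D3(BJ)/def2-SVP raises the barrier, counted from the separated molecules, by 4.2 kcal/mol, both in electronic energy in the gas phase.

The remaining single point swaps both functional and basis set. Here the saddle point comes with a barrier in electronic energy above the separated molecules at ωB97M-V/def2-TZVP//B3LYP-D3(BJ)/def2-SVP in the gas phase that comes to 68.7 kcal/mol. Its counterpart for the whole step is a reaction energy of -19.2 kcal/mol in electronic energy between the separate, relaxed molecules of the two sides at ωB97M-V/def2-TZVP//B3LYP-D3(BJ)/def2-SVP in the gas phase. Set against B3LYP-D3(BJ)/def2-SVP, ωB97M-V/def2-TZVP//B3LYP-D3(BJ)/def2-SVP raises the barrier, counted from the separated molecules, by 11.2 kcal/mol, both in electronic energy in the gas phase.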